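Question: how high is the barrier when `C[C:6](N)=[O:5]` and `C/[N:4]=[N:7]/N` close to the ring `CN1N(N)OC1(C)N`, and what does the transition state look like?

On seeing the structures, the forecaster thought of a thermal ring closure of two double bonds that would be electronically costly. The drawn product is a ring of four atoms, in which an oxygen atom is joined to a nitrogen atom by a single bond. The forecaster judged this product to be an uncomfortable resting point, and it reasoned that the barrier should therefore exceed that of an ordinary cycloaddition. The two new bonds were expected to form unevenly. The forecaster reasoned that the amino group on N7 would push electron density toward N4, so that N4 should be the nucleophilic end of its molecule. It thought of C6 as the electrophilic end of the amide, though it expected the amino group on C6 to temper that. The contact of N4 with C6 was therefore expected to be the shorter of the two at the transition state. The contact of N7 with O5 would join two atoms that the forecaster pictured as rich in electrons, and it was expected to be the longer. The forecaster assumed an energetically unfavourable step into the small ring, and it concluded that the transition state should be late.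

Now the calculation. To name the molecules, partner A is `C[C:6](N)=[O:5]`, which bears O5 and C6, and partner B is `C/[N:4]=[N:7]/N`, which bears N4 and N7. As drawn, N4-C6 forms and N7-O5 forms, while C6-O5 drops to a single bond and N7-N4 drops to a single bond. At the saddle point the reacting atoms make a ring of four atoms.

Geometry comes before energy. The optimised saddle point has an N4-C6 distance of 1.68 Å at the transition state. The forecast of 1.85 Å for N4-C6 is 0.17 Å longer than the calculated value. For reference, the same pair of atoms shows an N4-C6 distance of 1.48 Å at the product end of the path. The other contact is found with an N7-O5 distance of 2.08 Å at the transition state. On this distance, the forecast of 2.00 Å for N7-O5 is 0.08 Å shorter than the calculated value and counts as a hit.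

For the height of the saddle point a convention is needed: energies are given in electronic energy at ωB97M-V/def2-TZVP//B3LYP-D3(BJ)/def2-SVP in the gas phase, unless something else is named, and a barrier is counted from the separated molecules. The geometry's own method yields a 65.6 kcal/mol barrier in electronic energy above the separated molecules at B3LYP-D3(BJ)/def2-SVP in the gas phase. Splitting that number into parts, the calculation finds that the electronic distortion energy of partner A at B3LYP-D3(BJ)/def2-SVP in the gas phase, 32.1 kcal/mol, and that of partner B, 31.7 kcal/mol, are about the same. What remains is an electronic interaction energy of 1.9 kcal/mol between the two distorted partners at the transition state at B3LYP-D3(BJ)/def2-SVP in the gas phase. The single-point energy on the same geometry amounts to a 69.4 kcal/mol barrier in electronic energy above the separated molecules at ωB97M-V/def2-TZVP//B3LYP-D3(BJ)/def2-SVP in the gas phase. The blind forecast of 45.0 kcal/mol for the barrier in electronic energy above the separated molecules at ωB97M-V/def2-TZVP//B3LYP-D3(BJ)/def2-SVP in the gas phase lies 24.4 kcal/mol under the calculated value.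

The remaining question is how far the bonds have come at this point. A definition is needed here: by bond order is meant the Wiberg bond order in the IAO basis, by charge the IAO charge, at B3LYP-D3(BJ)/def2-SVP. In these terms N4-C6 stands at 69% of its change in bond order at the transition state, and N7-O5 stands at 39% of its change in bond order. Over both bonds, on average the two forming bonds stand at 54% of their change in bond order. As to the place of the saddle point on the path, the blind forecast that the transition state would be late does not hold: the transition state is central.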